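The bonds to be made and broken carry their atom labels in this drawing: `C[C@:1]12[CH:8]=[CH:4][C@H:5]([CH2:9][CH2:2]1)[C:10]([N+](=O)[O-])=[C:3]2C(F)(F)F>>C[c:1]1[cH:8][cH:4][cH:5][c:10]([N+](=O)[O-])[c:3]1C(F)(F)F.[CH2:9]=[CH2:2]`. As drawn, from left to right, this step is a retro-Diels-Alder loss of an alkene from a bicyclooctadiene to an arene. C1-C2 and C5-C9 break, and these two are the links that tie the saturated bridge to the rest of the cage. No atom gains a new neighbour. C9-C2 rises to a double bond, and the two carbons leave as ethene, `C=C`.

On the left stands a single molecule. Its bridgehead carbons, C1 and C5, are joined by three bridges of two carbons each. One bridge is C8 and C4, a double bond with one hydrogen on each carbon. A second is C3 and C10, the other double bond, with a trifluoromethyl group on C3 and a nitro group on C10. The third is C2 and C9, two methylene ends joined by a single bond. C1 carries a methyl group and C5 carries one hydrogen, and each of the two has four neighbours on the left and three on the right.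

On the right stand two molecules, ethene and the arene `C[c:1]1[cH:8][cH:4][cH:5][c:10]([N+](=O)[O-])[c:3]1C(F)(F)F`. The six carbons C1, C8, C4, C5, C10 and C3 make up the arene ring. In that ring C1, C3 and C10 are three neighbouring carbons in a row, each with its group, and C8, C4 and C5 each hold one hydrogen.

Both levels are run on one set of geometries, from B3LYP-D3(BJ)/def2-SVP; the energies are electronic, in the gas phase; each reaction energy is taken between the separate, relaxed molecules of the two sides. At B3LYP-D3(BJ)/def2-SVP this step's reaction energy is 1.8 kcal/mol; at ωB97M-V/def2-TZVP it is 5.2 kcal/mol: the reaction energy shifts by +3.4 kcal/mol. Among the 174 steps counted for this class, the median shift is +3.6 kcal/mol, with eight of ten between +2.5 kcal/mol and +5.3 kcal/mol; this step, one of those counted, lies inside that span. For a further step in this class, add 3.6 kcal/mol to the value at B3LYP-D3(BJ)/def2-SVP, and the result estimates that step's reaction energy at ωB97M-V/def2-TZVP; 1.7 kcal/mol is the margin, that span's farthest reach from its median; the margin tells how well the one level can stand in for the other in this class, not how accurate either is. On this step: 1.8 kcal/mol plus 3.6 kcal/mol gives 5.4 kcal/mol; the calculation at ωB97M-V/def2-TZVP has 5.2 kcal/mol; the two values lie 0.2 kcal/mol apart, inside the margin; taken over unchanged, the value at B3LYP-D3(BJ)/def2-SVP would lie 3.4 kcal/mol from the one at ωB97M-V/def2-TZVP.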